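The forecaster saw the drawn structures and the list of bonds that change, and it saw no number from the calculation. The reaction as drawn is `c1([c:3](c(C(c2ccccc2F)=O)c(cc1OC)OC)[O-:4])CN1CCCC1.[CH3:9][Cl:6]>>COc1cc(OC)c(CN2CCCC2)[c:3]([O:4][CH3:9])c1C(=O)c1ccccc1F.[Cl-:6]`. The step is a substitution of halide by an aryloxide. On the left stand the substrate and the chloromethane. In the substrate, C3 carries O4 with its negative charge, and the ring carbons on either side of C3 hold the aryl ketone and the pyrrolidinylmethyl group. Two methoxy groups sit further round the ring, and the ketone's other ring bears a fluorine. Between the two sides, O4-C9 forms and C9-Cl6 breaks, and chloride appears as an anion.

The forecaster reasoned that this oxygen anion would be a much weaker attacker than a simple alkoxide. It thought that the charge on O4 would spread into the ring and above all into the neighbouring ketone. It assumed that the fluorophenyl group would add a small further pull. It judged that the two methoxy groups would only partly offset this. It expected the two flanking groups to make the approach of C9 cost something. The forecaster argued that losing that spread of charge should raise the barrier above that of plain phenoxide. It reasoned that a stabilised oxygen anion and a mildly downhill step should give a fairly balanced transition state, somewhat advanced in chloride departure. It expected the carbon-chlorine bond to stretch and the forming oxygen-carbon bond to stay clearly longer than in the finished ether.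

OrbMol v2 (a neural network potential) supplied both energies and geometries. For what comes next, energies are gas-phase electronic energy, measured from the complex of the two partners, if nothing else is said. The calculation gives this displacement a 19.1 kcal/mol barrier. The blind guess of 21.0 kcal/mol for the barrier came out 1.9 kcal/mol too high. The path was followed from one initial conformer.

Now the shape of the saddle point. The calculated geometry has O4-C9-Cl6 at 177° at the saddle point. For the bonding, GFN2-xTB gave both the charges and the Wiberg bond orders. Around C9 the computation finds a bond order of 0.46 for O4-C9 in the transition structure and a bond order of 0.41 for C9-Cl6. The ring carbon's bond to the oxygen shows a bond order of 1.26 for C3-O4. Charge moves between the two molecules as well: the substrate has given up charge at the saddle point, and the chloromethane has taken up charge at the transition state.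

Last come the distances. The computed structure shows O4-C9 at 1.91 Å in the transition state. The guess of 1.93 Å for O4-C9 came out 0.02 Å too long. The ether on the right of the equation shows O4-C9 at 1.44 Å at the product end. For the bond to chlorine, the computation returns C9-Cl6 measuring 1.81 Å at the path's start and C9-Cl6 measuring 2.34 Å at the saddle. The forecast of 2.17 Å for C9-Cl6 came out 0.17 Å too short. The potential imitates ωB97M-V/def2-TZVPD.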